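What sits where, as drawn: the imine `C1CC1[N:9]=[CH2:3]` has its cyclopropyl ring directly on N9, and C3 at the other end of the double bond is a plain methylene end. The 2-fluorophenyl member has `Fc1ccccc1[N:9]=[CH2:3]` in that place, with the ring bound to N9 and the fluorine on the neighbouring ring carbon. The partner in both members is the alcohol `[CH3:6][OH:8]`. The whole reaction, in the cyclopropyl member, is `[CH3:6][OH:8].C1CC1[N:9]=[CH2:3]>>[CH2:6]=[O:8].C1CC1[NH:9][CH3:3]`. H6 passes from C6 to C3, and H8 passes from O8 to N9. H6-C3 and H8-N9 form, H6-C6 and O8-H8 break, C3-N9 drops to a single bond, and C6-O8 rises to a double bond. The one change therefore sits on N9, an atom that gains a bond.

The forecaster reasoned that negative charge would gather on N9 as H6 reached C3. The forecaster argued that the 2-fluorophenyl ring would spread that charge by conjugation and that the fluorine would pull electron density toward itself. That same pull should also make C3 a more willing acceptor of H6. The cyclopropyl group was thought to act as a plain alkyl group with mild donation and no sink for the charge. The forecaster expected the conjugated reactant and the less basic nitrogen to work against this, but it judged those effects to be the smaller ones because the proton transfer should trail the hydride transfer. The forecaster concluded that the 2-fluorophenyl member would have the lower barrier, and it guessed a size for the gap too.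

Unless something else is named, an energy here is an electronic energy at ωB97M-V/def2-TZVP on geometries from B3LYP-D3(BJ)/def2-SVP in the gas phase, and a barrier is counted from the separated molecules. On the order of the two barriers, the blind forecast that the 2-fluorophenyl member would have the lower barrier holds: the barrier in electronic energy above the separated molecules at ωB97M-V/def2-TZVP//B3LYP-D3(BJ)/def2-SVP in the gas phase for the 2-fluorophenyl member, 28.1 kcal/mol, is lower than that for the cyclopropyl member, 32.1 kcal/mol. In the calculation, the barrier in electronic energy above the separated molecules at ωB97M-V/def2-TZVP//B3LYP-D3(BJ)/def2-SVP in the gas phase of the cyclopropyl member lies 4.0 kcal/mol above that of the 2-fluorophenyl member. For the size of that gap, the blind forecast of 2.5 kcal/mol for the gap by which the 2-fluorophenyl member would lie below the other, both barriers taken in electronic energy above the separated molecules at ωB97M-V/def2-TZVP//B3LYP-D3(BJ)/def2-SVP in the gas phase, came out 1.5 kcal/mol too small, which counts as a hit.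

Now the two transition states, bond by bond. Charges are IAO charges and bond orders are Wiberg bond orders in the IAO basis, at B3LYP-D3(BJ)/def2-SVP. The transition state is central in both members. The group stands on N9. The bond to ask about is H8-N9. At the transition state of the cyclopropyl member, H8-N9 is further along than H6-C3, and H8-N9 is further along than H6-C3 at the transition state of the 2-fluorophenyl member. The forecaster's guess that the proton transfer would trail the hydride transfer therefore does not hold in either member. Next comes O8-H8, the bond that H8 leaves. O8-H8 and H8-N9 are about equally far along at the transition state of the cyclopropyl member, and at the transition state of the 2-fluorophenyl member, O8-H8 and H8-N9 are about equally far along. Then the two bonds around H6, on its way from C6 to C3. H6-C6 and H6-C3 are about equally far along at the transition state of the cyclopropyl member, and H6-C6 and H6-C3 are about equally far along at the transition state of the 2-fluorophenyl member. The two members are about the same in the mean share of their change in bond order that the four forming and breaking bonds have made, the charge on H6, the charge on C6, the charge on O8, the charge on H8, the charge on C3, the charge on N9 and the synchronicity, all at the transition state. At the products, the reaction energy in electronic energy between the separate, relaxed molecules of the two sides at ωB97M-V/def2-TZVP//B3LYP-D3(BJ)/def2-SVP in the gas phase for the 2-fluorophenyl member, -8.5 kcal/mol, is lower than that for the cyclopropyl member, -2.2 kcal/mol. For comparison with the barriers above, the barrier in electronic energy above the separated molecules at B3LYP-D3(BJ)/def2-SVP in the gas phase for the cyclopropyl member, 20.8 kcal/mol, is higher than that for the 2-fluorophenyl member, 16.8 kcal/mol.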